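`C[C:3](CCCCn1cnc2c1NC=NC[C@H]2O)Cc1cccc(Br)c1.COC(=O)[CH:4]=[CH2:2]`

How long is the new bond C3-C2 at the transition state of this step, and how high is its barrier?

The reaction as drawn is `C[C:3](CCCCn1cnc2c1NC=NC[C@H]2O)Cc1cccc(Br)c1.COC(=O)[CH:4]=[CH2:2]>>COC(=O)[CH:4][CH2:2][C@:3](C)(CCCCn1cnc2c1NC=NC[C@H]2O)Cc1cccc(Br)c1`.

As drawn, the step is an attack of a carbon radical on an alkene bearing an acceptor group.

One bond forms, C3-C2. C2-C4 is the double bond of the methyl acrylate, and in the product it turns into a single bond. In the substrate, C3 carries the unpaired electron and has three carbon neighbours: a methyl group, a four-carbon chain that runs to a ring nitrogen of the fused ring system, and a methylene group joined to a bromophenyl ring. On the alkene, C2 is the unsubstituted methylene carbon, and C4 bears the ester group. In the product, C3 has four carbon neighbours and the unpaired electron stands on C4, beside the ester group.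

What do the two bonds look like at the transition state? In the reactant alkene, the computation yields a C2-C4 separation of 1.33 Å at the start of the path. The optimised transition state has a C3-C2 separation of 2.29 Å at the saddle, together with C2-C4 of length 1.35 Å at the transition state. The product structure has a C3-C2 length of 1.56 Å at the end of the path and C2-C4 measuring 1.48 Å in the path's last minimum.

What is the barrier, and where does the step finish? For the energies, counting starts at the partners' complex, with gas-phase electronic energy. Both energies and geometries stem from a neural network potential named OrbMol v2. The calculation gives this addition a 2.6 kcal/mol barrier. The step closes with a -24.4 kcal/mol reaction energy from one end of the path to the other. Only one starting arrangement and conformer of the partners was followed. The potential stands in for ωB97M-V in def2-TZVPD.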